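In the sulfoxide `COCCC[C:5](C)([CH3:4])[S@:7](C)=[O:9]` the sulfur S7 is drawn with a defined configuration and bears a methyl group and the oxygen O9. Its neighbour C5 bears no hydrogen: beside S7 it holds the methyl carbon C4, a second methyl group, and a chain of three methylene groups that ends in a methoxy group. C4 carries H4, one of its three hydrogens. The step as drawn is `COCCC[C:5](C)([CH3:4])[S@:7](C)=[O:9]>>COCCC[C:5](C)=[CH2:4].C[S:7][OH:9]`. As drawn, from left to right, this step is a sulfoxide syn elimination. H4 passes from C4 to O9: the H4-C4 bond breaks and the H4-O9 bond forms. In the same step the C5-S7 bond breaks, C4-C5 rises to a double bond, and S7-O9 drops to a single bond. In the alkene `[CH2:4]=[C:5](C)CCCOC` that double bond is what is new: C4 is now a methylene end, and C5 bears the second methyl group and the chain. In the other product, `C[S:7][OH:9]`, S7 now bears the methyl group and O9, and O9 bears the former H4. Electronic energies in the gas phase, barriers from the reactant at its lowest located minimum; both levels on geometries from B3LYP-D3(BJ)/def2-SVP. From M06-2X/def2-TZVP to ωB97M-V/def2-TZVP this step's barrier goes from 35.1 kcal/mol to 36.3 kcal/mol: by +1.2 kcal/mol. In its class 121 steps are computed alike, median move +1.5 kcal/mol; the middle eight tenths reach from +1.0 kcal/mol to +1.8 kcal/mol: this step lies inside that span. The class's median added to the barrier at M06-2X/def2-TZVP estimates the barrier at ωB97M-V/def2-TZVP for a next step computed alike, 0.5 kcal/mol being the allowance: in the class itself that held for eight of ten or more of the steps. With nothing added this step's barriers at M06-2X/def2-TZVP and at ωB97M-V/def2-TZVP lie 1.2 kcal/mol apart; the sum with the median is 36.6 kcal/mol, 0.3 kcal/mol the distance left: within the allowance. This step is not among the 121 steps counted.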